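I start with the drawing. I write one member out as drawn: `CC[S@@+:8]([CH2:2][CH3:1])[CH-:5]c1ccc([N+](=O)[O-])cc1>>[CH2:1]=[CH2:2].CC[S:8][CH2:5]c1ccc([N+](=O)[O-])cc1`. S8 carries a positive charge and holds three carbons: C5, C2 and the methylene of a second ethyl group. C5 is drawn as a carbanion right beside S8. It holds one hydrogen and one group of its own. C2 and C1 make up an ethyl group on S8, and H1 stands on C1. One bond forms and two break. H1-C5 forms. H1-C1 breaks. C2-S8 breaks. C1-C2 rises to a double bond. So the drawing ends in two molecules: `C=C` and the thioether `CCSCc1ccc([N+](=O)[O-])cc1`.

Good, that part is settled. Now I ask what varies. The group on C5 varies, and nothing else does. That group stands directly on the carbon that takes up H1. In `CC[S+:8]([CH-:5]c1ccc([N+](=O)[O-])cc1)[CH2:2][CH3:1]` it is 4-nitrophenyl, with the nitro group para to the link to C5. In `CC[S+:8]([CH-:5]C(C)(C)C)[CH2:2][CH3:1]` it is tert-butyl, a saturated carbon bearing three methyl groups. In `CC[S+:8]([CH-:5]c1ccncc1)[CH2:2][CH3:1]` it is 4-pyridyl, with the ring nitrogen para to that link. In `CC[S+:8]([CH-:5]c1c(F)c(F)c(F)c(F)c1F)[CH2:2][CH3:1]` it is pentafluorophenyl, with fluorine on all five free ring positions. In `CC[S+:8]([CH-:5]c1ccccc1)[CH2:2][CH3:1]` it is plain phenyl. I sort them in two groups: four members carry a ring on C5 and one carries a saturated carbon.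

Before any energy I set down what a forecaster reasoned. The forecaster pictured C5 as an internal base plucking H1 from C1. The forecaster argued that the barrier should depend on how basic C5 is. The forecaster reasoned that a group stabilizing the charge on C5 would make that carbon less eager for the proton and give a higher barrier. The forecaster expected that tert-butyl would do nothing for the carbanion and give the lowest barrier. Phenyl should come next with its ring taking up some charge. The 4-pyridyl member should come above that with its ring nitrogen accepting charge. The forecaster judged that five fluorines should stabilize the carbanion more than one ring nitrogen. The forecaster expected that the 4-nitrophenyl member would be the least basic and have the highest barrier.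

Now I need energies, and I fix the convention once. What follows is electronic energy at ωB97M-V/def2-TZVP on geometries from B3LYP-D3(BJ)/def2-SVP in the gas phase wherever nothing else is named, with each barrier counted from the reactant at its lowest located minimum. The blind forecast that the barriers would rise in the order the tert-butyl member, the phenyl member, the 4-pyridyl member, the pentafluorophenyl member and the 4-nitrophenyl member does not hold: in rising order of the barrier in electronic energy above the reactant at its lowest located minimum at ωB97M-V/def2-TZVP//B3LYP-D3(BJ)/def2-SVP in the gas phase: the tert-butyl member, 17.1 kcal/mol; the phenyl member, 22.7 kcal/mol, and the pentafluorophenyl member, 23.1 kcal/mol, about the same; the 4-pyridyl member, 25.1 kcal/mol, and the 4-nitrophenyl member, 26.0 kcal/mol, about the same. The spread across the five comes to a range of 8.9 kcal/mol between the lowest and the highest value of the barrier in electronic energy above the reactant at its lowest located minimum at ωB97M-V/def2-TZVP//B3LYP-D3(BJ)/def2-SVP in the gas phase in the series. Its companion figure is a range of 7.7 kcal/mol between the lowest and the highest value of the barrier in electronic energy above the reactant at its lowest located minimum at B3LYP-D3(BJ)/def2-SVP in the gas phase in the series.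

I take one quantity at a time, starting with the two sides of the reaction as separate molecules. In rising order of the reaction energy in electronic energy between the separate, relaxed molecules of the two sides at ωB97M-V/def2-TZVP//B3LYP-D3(BJ)/def2-SVP in the gas phase: the tert-butyl member, -28.5 kcal/mol; the phenyl member, -20.8 kcal/mol; the pentafluorophenyl member, -18.3 kcal/mol; the 4-pyridyl member, -16.3 kcal/mol; the 4-nitrophenyl member, -15.1 kcal/mol. Does the reaction energy go along with the barrier here?

Among the five members, in every pair that differs in both, the lower barrier in electronic energy above the reactant at its lowest located minimum at ωB97M-V/def2-TZVP//B3LYP-D3(BJ)/def2-SVP in the gas phase goes with the lower reaction energy between the separate, relaxed molecules of the two sides.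

Next I go to the saddle point itself. By bond order is meant the Wiberg bond order in the IAO basis, by charge the IAO charge, at B3LYP-D3(BJ)/def2-SVP. I watch three distances at each saddle point. The optimised structures have lengths of 1.58 Å for H1-C5 and 1.26 Å for H1-C1 and 2.48 Å for C2-S8 at the transition state of the 4-nitrophenyl member and lengths of 1.71 Å for H1-C5 and 1.22 Å for H1-C1 and 2.35 Å for C2-S8 at the transition state of the tert-butyl member. Then come lengths of 1.60 Å for H1-C5 and 1.25 Å for H1-C1 and 2.46 Å for C2-S8 at the transition state of the 4-pyridyl member, lengths of 1.59 Å for H1-C5 and 1.26 Å for H1-C1 and 2.43 Å for C2-S8 at the transition state of the pentafluorophenyl member and lengths of 1.63 Å for H1-C5 and 1.24 Å for H1-C1 and 2.45 Å for C2-S8 at the transition state of the phenyl member. Does the H1-C5 distance at the transition state go along with the barrier?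

Among the five members, in every pair that differs in both, the lower barrier in electronic energy above the reactant at its lowest located minimum at ωB97M-V/def2-TZVP//B3LYP-D3(BJ)/def2-SVP in the gas phase goes with the longer H1-C5 distance at the transition state; in three further pairs the barrier differs though that distance does not.

Now the C2-S8 distance.

Among the five members, in every pair that differs in both, the lower barrier in electronic energy above the reactant at its lowest located minimum at ωB97M-V/def2-TZVP//B3LYP-D3(BJ)/def2-SVP in the gas phase goes with the shorter C2-S8 distance at the transition state; in three further pairs the barrier differs though that distance does not.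

Charge comes next, and I look at C2. In rising order of the charge on C2 at the transition state: the tert-butyl member, -0.34 e; the phenyl member, -0.31 e, and the 4-pyridyl member, -0.30 e, and the 4-nitrophenyl member, -0.29 e, and the pentafluorophenyl member, -0.29 e, about the same.

I place each saddle point on its path. The transition state of the tert-butyl member is early, and the transition state of the phenyl member is early. For the others, the transition state of the 4-pyridyl member is central, the transition state of the pentafluorophenyl member is central and the transition state of the 4-nitrophenyl member is central.

I finish by comparing the bonds inside two members, one from each of my groups. At the transition state of the tert-butyl member, C2-S8 is further along than H1-C5, and H1-C1 and H1-C5 are about equally far along at the transition state of the tert-butyl member. At the transition state of the 4-nitrophenyl member, H1-C5 is less advanced than C2-S8, and at the transition state of the 4-nitrophenyl member, H1-C1 and H1-C5 are about equally far along.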